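The bonds at issue belong to this step: `[Au+:3]<-1(<-[C:5](#[C:1]1c1cc(OC)cc(CSc2ccccc2)c1[OH:2])C)<-[P:4](c1ccccc1)(c1ccccc1)c1ccccc1>>[Au:3](<-[P:4](c1ccccc1)(c1ccccc1)c1ccccc1)[c:1]1[c:5]([oH+:2]c2c(CSc3ccccc3)cc(cc21)OC)C`. In the drawing C5-O2 forms, and Au3-C5 breaks. The step is the closure of a five-membered ring by a neighbouring heteroatom on a gold-bound alkyne. Arrows mark ligand atoms that lend electrons to the metal, and neighbouring carbons with arrows are held side-on as one unit. The neural network potential OrbMol v2 supplied structures and energies.

Gold is the centre of the drawing. In the starting complex Au3 holds triphenylphosphine. Its other partner is the alkyne C1-C5, held side-on through both carbons. C5 carries a methyl group, and C1 carries a benzene ring. On that ring, the carbon bonded to the one bearing C1 holds the hydroxyl oxygen O2. The next carbon along carries a phenylthiomethyl group, in which sulfur links a methylene carbon to a phenyl ring, and a methoxy group sits on the ring carbon opposite the one bearing O2. The system is a cation with one charge, computed without a counterion. In the end structure, O2 is bonded to C5 and still carries its hydrogen. The new ring consists of O2, C5, C1 and a pair of benzene carbons, and gold is bonded to C1 and to the phosphine.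

The drawing leaves the course of this passage open. How far has O2 come towards C5 at the transition state? C5-O2 is 1.88 Å in the transition state and 1.53 Å at the end. Has gold already parted from C5 by then? Au3-C5 is 2.93 Å at the saddle, against 2.27 Å at the start and 3.04 Å at the end. What happens meanwhile to the contact between gold and C1? Au3-C1 goes from 2.24 Å at the start to 2.09 Å at the saddle and to 2.07 Å at the end. What becomes of the bond joining the alkyne carbons? At the transition state C1-C5 comes to 1.28 Å; it is 1.23 Å at the start and 1.32 Å at the end. How does gold move around C1 as the ring forms? At the start the angle Au3-C1-C5 is 76°, at the saddle point 119°, at the end 126°. Does the phosphine keep its line through gold to C1? The angle P4-Au3-C1 is 179° both at the transition state and at the end. OrbMol v2 approximates ωB97M-V/def2-TZVPD; a small network trained at that level on like steps corrected the electronic energies.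

What does the ring closure cost, and where does its product lie? Gas-phase electronic energy is meant, measured from the starting minimum. This step carries a 10.7 kcal/mol barrier. The barrier rests on a single initial conformer. The second minimum sits 7.6 kcal/mol above the first. The same saddle point gives 3.1 kcal/mol for the reverse step.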